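The bonds to be made and broken are read from `C1COC([N+:3]([CH-:7][CH:9]=[CH2:2])=[CH2:6])O1>>C1COC([N:3]2[CH:7]=[CH:9][CH2:2][CH2:6]2)O1`: C6-C2 is new on the product side, and no pair of atoms bonded on the reactant side comes apart. The step drawn here, read from left to right, is a 1,5-electrocyclisation of a C-vinyl azomethine ylide. The reactant is a neutral molecule with separated formal charges: N3 carries the plus charge and C7 the minus charge. N3 has three neighbours: C6, joined to it by a double bond; C7, joined by a single bond; and the carbon between the two oxygens of a five-membered ring of two oxygens and three carbons. C6 is a methylene end with two hydrogens. C7 has one hydrogen and bears the vinyl group, in which C9 has one hydrogen and the double bond C9-C2 ends in the methylene carbon C2. The product is a dihydropyrrole with no formal charges, its new five-membered ring made up of N3, C7, C9, C2 and C6, with nitrogen as the one atom in it that is not carbon. N3-C6 drops to a single bond. C9-C2 drops to a single bond as well. C7-C9 rises to a double bond, which places the ring's one double bond on the carbon bonded to N3. The energies are electronic, in the gas phase; reaction energies are differences between the reactant and the product, each at its lowest located minimum; only the level of the energy changes: the geometries are those of B3LYP-D3(BJ)/def2-SVP. This step's reaction energy reads -40.4 kcal/mol at B3LYP-D3(BJ)/def2-SVP and -48.7 kcal/mol at ωB97M-V/def2-TZVP; the shift is -8.3 kcal/mol. In this class, with 124 steps counted, the same change of level shifts the reaction energy by -6.4 kcal/mol in the median, by -8.1 kcal/mol to -3.9 kcal/mol in eight of ten; this step is among those counted and lies under that span. On a further step of the class, its reaction energy at B3LYP-D3(BJ)/def2-SVP less 6.4 kcal/mol stands for the one at ωB97M-V/def2-TZVP, give or take 2.5 kcal/mol (how far the span above reaches from its median); the margin tells how well the one level can stand in for the other in this class, not how accurate either is. For this step the rule yields -40.4 kcal/mol less 6.4 kcal/mol, that is -46.8 kcal/mol, where ωB97M-V/def2-TZVP gives -48.7 kcal/mol; the difference, 1.9 kcal/mol, is inside the margin; a step beyond the span's end nearer the median can still lie inside the margin, which is the span's longer side.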